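In `CC(C)O/[C:7]([CH:2]=[CH2:6])=[CH:3]/[C:1](C)=[C:5]=O>>CC(C)O[C:7]1=[CH:2][CH2:6][C:5](=O)[C:1](C)=[CH:3]1`, a methyl group sits on C1, right next to the ketene carbon C5, and an isopropoxy group sits on C7, with C2 between it and the methylene end C6. The step drawn here, read from left to right, is a six-electron ring closure of a dienylketene to a cyclohexa-2,4-dienone.

The reactant is an open chain. A terminal vinyl group, made of C2 and C6, hangs on C7; C7 is double-bonded to C3, C3 is singly bonded to C1, and C1 is double-bonded to C5, which carries the ketene oxygen. The product is a six-membered ring ketone with two carbon-carbon double bonds in the ring. The one new bond is C5-C6, which joins the ketene carbon to the methylene end of the vinyl group and closes the ring. No bond breaks as drawn. C1-C3 rises to a double bond. C7-C2 rises to a double bond. C5-C1 drops to a single bond, C3-C7 drops to a single bond, and C2-C6 drops to a single bond. In the product, the ketone carbon C5 has the methyl-bearing C1 on one side and the methylene C6 on the other, and the isopropoxy group stands on the double bond C7-C2.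

A reaction energy is the difference between the reactant and the product, each at its lowest located minimum; both levels are run on one set of geometries, from B3LYP-D3(BJ)/def2-SVP; the comparison is of electronic energies in the gas phase. This step's reaction energy reads -32.1 kcal/mol at B3LYP-D3(BJ)/def2-SVP and -29.2 kcal/mol at B3LYP-D3(BJ)/def2-TZVP: the reaction energy shifts by +2.9 kcal/mol. For this class (127 counted steps), the median shift is +3.3 kcal/mol, with eight of ten between +2.5 kcal/mol and +4.2 kcal/mol; this step, one of those counted, lies inside that span. As to a further step of the class, add 3.3 kcal/mol to the value at B3LYP-D3(BJ)/def2-SVP, and the result estimates that step's reaction energy at B3LYP-D3(BJ)/def2-TZVP, allowing 0.9 kcal/mol (how far that span reaches from its median); such a margin covers the move from one level to the other and says nothing of the error left at the second. Worked on this step, -32.1 kcal/mol plus 3.3 kcal/mol makes -28.8 kcal/mol, where B3LYP-D3(BJ)/def2-TZVP gives -29.2 kcal/mol; the two values lie 0.4 kcal/mol apart, inside the margin.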